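A: The forecaster thought at once of a shift of the methylamino nitrogen from one carbon to another. The reactant is `CNC(=O)N=C=N`, and with labels the step is `C[NH:4][C:7](=O)[N:5]=[C:1]=N>>[H]/N=[C:1](\[N:5]=[C:7]=O)[NH:4]C`.

B: Read it off the drawing for me.

A: N4 bears the methyl group and one hydrogen and is bonded to the carbonyl carbon C7. C7 is bonded to N5, and N5 to C1, the middle carbon of the cumulated unit. N4-C1 forms. N4-C7 breaks. The product `[H]/N=[C:1](\[N:5]=[C:7]=O)[NH:4]C` keeps the methylamino group, now on C1.

B: And the atoms that take part?

A: N4, C7, N5 and C1, a ring of four atoms at the transition state.

B: How did the forecaster argue toward a barrier?

A: The forecaster reasoned that the lone pair on N4 would still be able to add to C1. It reasoned that C1 should accept the attack because it lies between two nitrogens. A four-membered ring was expected to be costly, and the forecaster assumed that N4 would have to give up its conjugation with the carbonyl group. Against that, the forecaster judged that N4 would already lie close to C1 in the reactant, so it expected a barrier that could still be crossed.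

B: And the geometry?

A: The forecaster pictured a distorted ring in which both partial bonds to N4 would be stretched. It thought that the amide-like nitrogen would resist release from C7, so the breaking bond should be the less stretched of the two. The forming bond was expected to be the longer one.

B: What about the place of the saddle point on the path?

A: The forecaster assumed that both sides would be about equally stable, so the transition state should lie in the middle of the path.

B: Then to the optimised structures. What is the forming contact at the saddle point?

A: The optimised saddle point has N4-C1 measuring 1.94 Å at the transition state, on the way to N4-C1 measuring 1.38 Å at the product end of the path. On that distance, the blind forecast of 1.80 Å for N4-C1 at the transition state came out 0.14 Å too short, which counts as a hit.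

B: And the bond that is given up?

A: It starts as N4-C7 measuring 1.36 Å at the reactant end of the path, and the saddle point shows N4-C7 measuring 1.51 Å at the transition state. The forecast of 1.60 Å for N4-C7 came out 0.09 Å too long, which counts as a hit.

B: Lengths are one way to follow a bond. Is there another?

A: Bond orders, with one convention: bond orders are Wiberg bond orders in the IAO basis and charges are IAO charges, at B3LYP-D3(BJ)/def2-SVP. In these terms the ring holds N4-C1 with a bond order of 0.40 at the transition state and N4-C7 with a bond order of 0.85.

B: How far along is each bond?

A: N4-C1 stands at 34% of its change in bond order, and N4-C7 stands at 30% of its change in bond order. Side by side, N4-C1 and N4-C7 are about equally far along at the transition state.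

B: The average?

A: The two forming and breaking bonds have made 32% of their change in bond order on average at the transition state. As to where the saddle point lies: the blind forecast that the transition state would be central does not hold: this is an early transition state.

B: Now the energies. Under which convention?

A: Here energies are given in electronic energy at ωB97M-V/def2-TZVP//B3LYP-D3(BJ)/def2-SVP in the gas phase, unless something else is named, and a barrier is counted from the minimum at the reactant end of the path. The two ends are linked by a -0.4 kcal/mol reaction energy in electronic energy between the minima at the two ends of the path at ωB97M-V/def2-TZVP//B3LYP-D3(BJ)/def2-SVP in the gas phase.

B: How high is the climb?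

A: The calculation finds a barrier in electronic energy above the minimum at the reactant end of the path at ωB97M-V/def2-TZVP//B3LYP-D3(BJ)/def2-SVP in the gas phase that comes to 32.4 kcal/mol. For the height, the blind forecast of 31.0 kcal/mol for the barrier in electronic energy above the minimum at the reactant end of the path at ωB97M-V/def2-TZVP//B3LYP-D3(BJ)/def2-SVP in the gas phase came out 1.4 kcal/mol too low, which counts as a hit.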